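On seeing the two structures, the forecaster thought of a dipole adding across a carbonyl group to close a ring with three oxygens in it. The drawn structures say this much: `[O+:6]([O-:9])=[CH2:4].CCO[C:2](C)=[O:5]>>CCO[C@:2]1(C)[O:9][O:6][CH2:4][O:5]1`. To fix the names, partner A is `[CH2:4]=[O+:6][O-:9]`, which bears C4, O6 and O9, and partner B is `CCO[C:2](C)=[O:5]`, which bears C2 and O5. Two bonds form, C4-O5 and O9-C2, and none breaks. The product `CCO[C@@]1(C)OCOO1` is a ring of five atoms that holds both new bonds.

The forecaster reasoned that the terminal oxygen of the dipole carries the negative charge and should be its most nucleophilic site. It reasoned that this oxygen would reach the carbonyl carbon of the ester ahead of the other contact. The forecaster therefore expected a tighter O9-C2 contact at the transition state and a more open C4-O5 contact. The forecaster also argued that the ethoxy group would feed electrons into the carbonyl group, and that this should make the carbonyl carbon a poorer target. On the barrier, the forecaster thought that this weaker target should push the climb up. It reasoned that the energy released on ring closure would keep the climb in check. The forecaster judged the dipole to be highly reactive and the product to lie well below the start, so the saddle point should come with both new bonds still long.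

Now the computed geometry. The reacting atoms form a ring of five atoms at the saddle point, and the path has a single stage. The optimised saddle point, with a single imaginary frequency of 300i cm-1, has C4-O5 at 2.00 Å at the transition state. The forecast of 2.35 Å for C4-O5 is 0.35 Å longer than the calculated value. The other new contact appears as O9-C2 at 2.28 Å. For this second distance, the forecast of 2.05 Å for O9-C2 is 0.23 Å shorter than the calculated value. At the end of the path the ring shows C4-O5 at 1.40 Å at the product end of the path and O9-C2 at 1.45 Å.

How far along is the bonding at the saddle point? A word on conventions comes in here: the charges are IAO charges and the bond orders are of Wiberg's kind, in the IAO basis, at B3LYP-D3(BJ)/def2-SVP. By that count, C4-O5 has made 28% of its change in bond order at the transition state, and O9-C2 has made 21% of its change in bond order. Over the pair, the two forming bonds have made 24% of their change in bond order on average. As to where the saddle point sits on the path, the blind forecast that the transition state would be early holds: this is an early transition state.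

The orbitals of the two molecules can be set side by side: the gap from the HOMO of partner A to the LUMO of partner B at B3LYP-D3(BJ)/def2-SVP, 7.0 eV, is larger than the gap from the HOMO of partner B to the LUMO of partner A at B3LYP-D3(BJ)/def2-SVP, 4.9 eV. Electron flow at the saddle point is also on hand: partner A has taken up 0.04 e of charge at the transition state.

That leaves the energies, and for those energies are given in electronic energy at ωB97M-V/def2-TZVP//B3LYP-D3(BJ)/def2-SVP in the gas phase, unless something else is named, and a barrier is counted from the complex of the two partners. Ring closure comes with a reaction energy of -36.2 kcal/mol in electronic energy between the minima at the two ends of the path at ωB97M-V/def2-TZVP//B3LYP-D3(BJ)/def2-SVP in the gas phase. For the climb itself the calculation finds a barrier in electronic energy above the complex of the two partners at ωB97M-V/def2-TZVP//B3LYP-D3(BJ)/def2-SVP in the gas phase that comes to 3.9 kcal/mol. The blind forecast of 10.0 kcal/mol for the barrier in electronic energy above the complex of the two partners at ωB97M-V/def2-TZVP//B3LYP-D3(BJ)/def2-SVP in the gas phase lies 6.1 kcal/mol over the calculated value.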